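One bond has to be made and one broken in `C[N+:9](=[CH2:6])[CH-:3]/[CH:10]=[C:2](/C1CC1)[CH3:5]>>C[N:9]([CH3:6])/[CH:3]=[CH:10]\[C:2](C1CC1)=[CH2:5]`: H5-C6 forms and H5-C5 breaks. The step drawn here, read from left to right, is a [1,6] shift of hydrogen from a methyl group, cis to the dipole on the far carbon of the vinyl group, to the methylene end of a vinyl azomethine ylide, giving an N-methyl-1-aminodiene. C5 is the methyl carbon on C2, which also bears the cyclopropyl ring. C6 is the methylene carbon on N9, which also bears a methyl group. Between the two ends of the transfer runs the chain C5, C2, C10, C3, N9, C6, six atoms in all. In the drawing, N9-C6 drops to a single bond and C2-C10 drops to a single bond, while C5-C2 rises to a double bond and C10-C3 rises to a double bond. The reactant carries a formal positive charge on N9 and a formal negative charge on C3; the product is drawn with neither.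

How high is the barrier to this transfer? From which point is it counted? How far does its value move from one level of theory to another? Unless something else is named, an energy here is an electronic energy at ωB97M-V/def2-TZVP on geometries from B3LYP-D3(BJ)/def2-SVP in the gas phase and a barrier is counted from the reactant at its lowest located minimum. For the passage of H5 from C5 to C6, the calculation finds a 6.7 kcal/mol barrier at ωB97M-V/def2-TZVP//B3LYP-D3(BJ)/def2-SVP in the gas phase, in electronic energy, above the reactant at its lowest located minimum.

Now the starting point. One molecule reacts here, so no pair of partners has to be separated. The path has a minimum at its reactant end, and that minimum is a starting point of its own. This count yields a 6.4 kcal/mol barrier at ωB97M-V/def2-TZVP//B3LYP-D3(BJ)/def2-SVP in the gas phase, in electronic energy, above the minimum at the reactant end of the path.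

Next comes the level of theory, with the structures held fixed: on the geometries optimised at B3LYP-D3(BJ)/def2-SVP, the saddle point's and those of the minima on both sides, the barrier in electronic energy above the reactant at its lowest located minimum in the gas phase comes to 5.4 kcal/mol at B3LYP-D3(BJ)/def2-SVP, 7.5 kcal/mol at B3LYP-D3(BJ)/def2-TZVP, 5.5 kcal/mol at ωB97X-D/6-311+G(d,p), 4.2 kcal/mol at ωB97X-D/def2-SVP and 6.7 kcal/mol at ωB97M-V/def2-TZVP. Each of these values can also be placed beside the one from the level that supplied the geometries. One comparison runs as follows: set against B3LYP-D3(BJ)/def2-SVP, B3LYP-D3(BJ)/def2-TZVP//B3LYP-D3(BJ)/def2-SVP raises the barrier, counted from the reactant at its lowest located minimum, by 2.1 kcal/mol; both barriers are in electronic energy in the gas phase. A second runs the same way: set against B3LYP-D3(BJ)/def2-SVP, ωB97X-D/def2-SVP//B3LYP-D3(BJ)/def2-SVP lowers the barrier, counted from the reactant at its lowest located minimum, by 1.2 kcal/mol; both barriers are in electronic energy in the gas phase. A third completes the series: set against B3LYP-D3(BJ)/def2-SVP, ωB97X-D/6-311+G(d,p)//B3LYP-D3(BJ)/def2-SVP moves the barrier, counted from the reactant at its lowest located minimum, by 0.1 kcal/mol: the two values count as about the same; both barriers are in electronic energy in the gas phase.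

Where does the step lead? The step has a -26.5 kcal/mol reaction energy at ωB97M-V/def2-TZVP//B3LYP-D3(BJ)/def2-SVP in the gas phase, in electronic energy, between the minima at the two ends of the path. The calculation also records a -22.5 kcal/mol reaction energy at B3LYP-D3(BJ)/def2-SVP in the gas phase, in electronic energy, between the minima at the two ends of the path.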